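`C[C:2](=O)[OH:1].C/[CH:4]=[CH:3]\N`

The ring in which the bonds change holds four atoms at the saddle point, O1, C2, C3 and C4, all labelled in the reaction `C[C:2](=O)[OH:1].C/[CH:4]=[CH:3]\N>>C[C:2](=O)[C@H:3](N)[C@H:4](C)[OH:1]`. In this step a carbon-carbon bond forms, a carbon-oxygen bond forms, a carbon-oxygen bond breaks and a carbon-carbon double bond becomes a single bond; the steps of its class, steps that start from two molecules, taken from a public data set and computed anew, all share this pattern of bonds between the same elements. For the class it counts which bonds change and which of them share an atom, nothing else in the molecules; no member has more than 10 non-hydrogen atoms. One molecule is acetic acid, `C[C:2](=O)[OH:1]`. Its carboxyl carbon C2 bears a methyl group, a carbonyl oxygen and the hydroxyl oxygen O1, and O1 carries a hydrogen. The other molecule, `C/[CH:4]=[CH:3]\N`, is an enamine with a primary amino group. Its double bond C3-C4 joins two carbons that each bear one hydrogen. C3 also bears the amino group and C4 the methyl group, and the drawing places these two groups on the same side of the double bond. Between the two molecules C2-O1 breaks, C2-C3 forms, O1-C4 forms, and C3-C4 drops to a single bond. The product, `C[C:2](=O)[C@H:3](N)[C@H:4](C)[OH:1]`, is an open-chain ketone. In it C3 bears the acetyl group, the amino group and a hydrogen, while C4 bears the hydroxyl group, the methyl group and a hydrogen. C3 and C4 are both stereocentres in the drawing. B3LYP-D3(BJ)/def2-SVP for energies, geometries and harmonic frequencies alike, ideal gases at 298.15 K and 1 atm each; in this class two molecules meet at the saddle point, and barriers count from the separated molecules. To reach a free energy of activation the electronic barrier is corrected for zero-point energy, for thermal enthalpy and, through minus the temperature times its change, for entropy. The electronic barrier of this step, 52.9 kcal/mol, becomes 67.1 kcal/mol in free energy: the correction amounts to +14.2 kcal/mol. By itself the entropy term is +14.6 kcal/mol: two molecules that moved freely are one unit at the saddle point, and that motion is now vibration. Counted over 170 of the class's steps, the correction has a median of +12.6 kcal/mol; the middle four fifths reach from +9.8 kcal/mol to +14.2 kcal/mol; the step told here lies at the upper end of that range. On a further step of the class add 12.6 kcal/mol to the electronic barrier and keep a margin of 2.8 kcal/mol: that held in at least four of five counted steps. For this step the sum is 65.5 kcal/mol, the computed barrier 67.1 kcal/mol: a gap of 1.6 kcal/mol, inside the margin.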